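Bonds to make and break, by atom label, start from the drawing: `COC(=O)C[N+:4](=[CH2:6])[O-:7].C[C:9]([N+](=O)[O-])=[CH2:2]>>COC(=O)C[N:4]1[CH2:6][C@:9](C)([N+](=O)[O-])[CH2:2][O:7]1`. As drawn, from left to right, this step is a 1,3-dipolar cycloaddition of a nitrone to an alkene. Two bonds form, C6-C9 and O7-C2. None breaks outright as drawn: C6-N4 drops to a single bond, and C9-C2 drops to a single bond. On the left, the nitrone is `[CH2:6]=[N+:4]([O-:7])CC(=O)OC`. Its N4 carries a formal positive charge and has three partners: the methylene carbon C6 through the double bond, O7 with its formal negative charge through a single bond, and a methylene linker leading to a methyl ester group. The alkene is `[CH2:2]=[C:9](C)[N+](=O)[O-]`. Its C2 end is a methylene carbon, and its C9 end bears a methyl group and a nitro group. On the right stands one molecule, `COC(=O)C[N:4]1[CH2:6][C@:9](C)([N+](=O)[O-])[CH2:2][O:7]1`, a saturated five-membered ring that runs N4, C6, C9, C2, O7, with O7 bonded back to N4. As drawn, N4 and O7 carry no formal charge in this ring. C9 is a drawn stereocentre, bonded to C6, C2, the methyl group and the nitro group. A reaction energy is the difference between the separate, relaxed molecules of the two sides; the comparison is of electronic energies in the gas phase; one set of geometries, optimised at B3LYP-D3(BJ)/def2-SVP, serves both levels. From B3LYP-D3(BJ)/def2-SVP to B3LYP-D3(BJ)/def2-TZVP this step's reaction energy goes from -33.8 kcal/mol to -26.5 kcal/mol: the reaction energy shifts by +7.3 kcal/mol. Within the class, over 482 counted steps, the same change of level shifts the reaction energy by +7.3 kcal/mol in the median, by +6.2 kcal/mol to +8.4 kcal/mol in eight of ten; this step, one of those counted, lies inside that span. For a further step in this class, the estimate of the reaction energy at B3LYP-D3(BJ)/def2-TZVP is the value at B3LYP-D3(BJ)/def2-SVP plus 7.3 kcal/mol, allowing 1.1 kcal/mol, as far as that span reaches from the median; it is the shift's spread that the margin measures: how near either level comes to the true value is another matter. On this step -33.8 kcal/mol plus 7.3 kcal/mol gives -26.5 kcal/mol, which is the value computed at B3LYP-D3(BJ)/def2-TZVP to the tenth. B3LYP-D3(BJ)/def2-TZVP puts this step's reaction energy too high: on the same geometries ωB97M-V/def2-TZVP gives -37.9 kcal/mol.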